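The ketene `CC(C)[C:3](C)=[C:1]=O` carries a methyl group and an isopropyl group on C3. C3 is doubly bonded to C1, and C1 is doubly bonded to the ketene oxygen, so that C1 bears no substituent other than this oxygen. In the ketene, C3 has three neighbours, all of them carbon. The aldehyde `COC[CH:8]=[O:7]` carries one hydrogen and a methoxymethyl group on C8, and C8 is doubly bonded to O7. The ether oxygen of the methoxymethyl group stands two bonds away from C8.

The product as drawn is `COC[C@@H:8]1[C@:3](C)(C(C)C)[C:1](=O)[O:7]1`, a lactone with a four-membered ring made of C1, C3, C8 and O7. Two bonds must form to reach it, one joining two carbons and one joining a carbon to an oxygen. Each reactant gives up one of its double bonds to the ring: the carbon-carbon double bond of the ketene and the carbon-oxygen double bond of the aldehyde. The other carbon-oxygen double bond, the one from the ketene, stays in the product as the carbonyl group of the lactone, outside the ring. In the product C3 has four carbon neighbours: the methyl carbon, the isopropyl carbon, C1 and C8. C8 bears a hydrogen, the methoxymethyl group, C3 and O7. Each of these two ring carbons therefore carries four different groups, and the drawing fixes the configuration at both. No bond within the methyl, isopropyl or methoxymethyl groups changes as drawn. How high is the barrier to this ring closure?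

No structure was relaxed in a solvent: each number there rests on single points at the gas-phase geometries and is set against the gas phase; energies are electronic, at B3LYP-D3(BJ)/def2-SVP, the barrier counted from the complex of the two partners; 0.5 kcal/mol or less counts as about the same. The calculation finds a barrier of 29.9 kcal/mol in the gas phase. In the conductor-like model acetonitrile lowers the barrier by 0.8 kcal/mol and toluene lowers it by 0.4 kcal/mol: the second counts as about the same as in the gas phase. In SMD acetonitrile lowers the barrier by 0.6 kcal/mol and toluene lowers it by 0.2 kcal/mol: the second counts as about the same as in the gas phase. The conductor-like model and SMD lie within 0.5 kcal/mol of each other in the barrier, for each solvent. By charge is meant the IAO charge. The labelled atoms are, as drawn, C1, the ketene carbon that bears oxygen; C3, the ketene carbon that bears the methyl and isopropyl groups; C8, the aldehyde carbon; and O7, the aldehyde oxygen: C3-C8 and C1-O7 form, while C3-C1 drops to a single bond and C8-O7 drops to a single bond. Signs aside, the labelled atoms bear about as much charge at the transition state as at the reactant end of the path. In every 100 steps computed alike whose labelled atoms bear about as much charge, signs aside, at the transition state, acetonitrile in the conductor-like model lowers the barrier in 51, raises it in 16 and leaves it about the same in 33: this step belongs to the 51 with the lower barrier; in SMD acetonitrile lowers this step's barrier.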